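What can be read off before anything is computed? In `FC(F)(F)c1ccc([N:3]=[N+:9]=[N-:7])cc1` the aryl ring, with its trifluoromethyl group in the para position, sits on N3, and the nitrogen chain runs from N3 through N9 to N7, which carries no substituent. In `C=CC[CH:8]=[CH2:1]` the two ends of the reacting double bond differ: C1 is a methylene end, and C8 carries the allyl group. The other double bond of the diene stands apart from these atoms, with a methylene group between it and C8.

Each end of the nitrogen chain has to find one end of the double bond, and the drawing allows two pairings. On the substituted carbon at substituted nitrogen path, N3-C8 and N7-C1 are the new bonds: `FC(F)(F)c1ccc([N:3]=[N+:9]=[N-:7])cc1.C=CC[CH:8]=[CH2:1]>>C=CC[C@@H:8]1[N:3](c2ccc(C(F)(F)F)cc2)[N:9]=[N:7][CH2:1]1`. On the substituted carbon at terminal nitrogen path, N3-C1 and N7-C8 are the new bonds: `FC(F)(F)c1ccc([N:3]=[N+:9]=[N-:7])cc1.C=CC[CH:8]=[CH2:1]>>C=CC[C@H:8]1[N:7]=[N:9][N:3](c2ccc(C(F)(F)F)cc2)[CH2:1]1`. In `C=CC[C@H:8]1[CH2:1][N:7]=[N:9][N:3]1c1ccc(C(F)(F)F)cc1` the aryl-bearing N3 stands next to the allyl-bearing C8, and N7 next to C1. In `C=CC[C@@H:8]1[CH2:1][N:3](c2ccc(C(F)(F)F)cc2)[N:9]=[N:7]1` N3 stands next to C1, and N7 next to C8. On both paths two bonds form, C1-C8 and N3-N9 drop to single bonds, and the reacting atoms form a ring of five atoms at the transition state.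

So the two paths share their atoms and differ in the pairing, and the drawing alone cannot separate them. Three things have to be known. How far have the new bonds come at each transition state? How high is each barrier, measured from a common zero? And what, beyond the barrier, tells the two transition states apart?

The first question needs a measure of bond change. The charges are IAO charges and the bond orders are of Wiberg's kind, in the IAO basis, at B3LYP-D3(BJ)/def2-SVP. Where do the transition states stand along their paths? The transition state is early in both paths. That statement covers each path as a whole, and each new bond deserves its own look. Take the pair that ties N3 to the allyl-bearing carbon: N3-C8 stands at 30% of its change in bond order at the transition state of the substituted carbon at substituted nitrogen path, and N7-C1 stands at 39% of its change in bond order. Now the other pairing: N3-C1 stands at 32% of its change in bond order at the transition state of the substituted carbon at terminal nitrogen path, and N7-C8 stands at 36% of its change in bond order.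

Percentages of bond change are still no energies, and a sceptic wants the height of each barrier itself. What follows is electronic energy at ωB97M-V/def2-TZVP on geometries from B3LYP-D3(BJ)/def2-SVP in the gas phase wherever nothing else is named, with each barrier counted from the separated molecules. Set side by side, from the substituted carbon at substituted nitrogen path to the substituted carbon at terminal nitrogen path the barrier in electronic energy above the separated molecules at ωB97M-V/def2-TZVP//B3LYP-D3(BJ)/def2-SVP in the gas phase goes up by 1.2 kcal/mol, from 17.3 kcal/mol to 18.5 kcal/mol. Does the calculation name one path on these figures? The substituted carbon at substituted nitrogen path is favoured over the substituted carbon at terminal nitrogen path, of the paths computed.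

What else differs at the two saddle points? The carbons are the atoms whose surroundings were read off at the start, and their charges can be laid beside each other. The calculation assigns the pairing of N3 with the allyl-bearing carbon C8 with a charge of -0.07 e at the transition state of the substituted carbon at substituted nitrogen path and C1 with a charge of -0.29 e. Its rival shows C8 with a charge of -0.12 e at the transition state of the substituted carbon at terminal nitrogen path and C1 with a charge of -0.24 e. The nitrogen ends need the same check. One transition state has N3 with a charge of -0.19 e at the transition state of the substituted carbon at substituted nitrogen path and N7 with a charge of -0.13 e. The other has N3 with a charge of -0.17 e at the transition state of the substituted carbon at terminal nitrogen path and N7 with a charge of -0.15 e.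

What do the products show, once the rings have closed? The reaction energy in electronic energy between the separate, relaxed molecules of the two sides at ωB97M-V/def2-TZVP//B3LYP-D3(BJ)/def2-SVP in the gas phase on the substituted carbon at terminal nitrogen path, -34.0 kcal/mol, is lower than that on the substituted carbon at substituted nitrogen path, -32.9 kcal/mol. One check remains: do the barriers hang on the method that produced the geometries? The barrier in electronic energy above the separated molecules at B3LYP-D3(BJ)/def2-SVP in the gas phase on the substituted carbon at substituted nitrogen path, 10.7 kcal/mol, and that on the substituted carbon at terminal nitrogen path, 11.7 kcal/mol, are about the same.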